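Read the starting ether `C1CCC([C@H:5]([O:4][CH:1]=[CH2:8])[CH:3]=[CH2:2])C1` as drawn. C5 is the carbon that carries everything: a cyclopentyl ring, the oxygen O4, and a vinyl group made of C3 and C2. On the other side of O4 sits a second vinyl group, C1 and C8. The two open methylene ends are C2 and C8, and the atoms C8, C1, O4, C5, C3 and C2 make up one unbroken chain.

The product `C1CCC(/[CH:5]=[CH:3]\[CH2:2][CH2:8][CH:1]=[O:4])C1` tells what has to happen along that chain. C8-C2 forms, and O4-C5 breaks. C1-O4 rises to a double bond, which gives the aldehyde, and C5-C3 rises to a double bond next to the cyclopentyl ring. C8-C1 drops to a single bond, and C3-C2 drops to a single bond. The cyclopentyl ring itself is untouched.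

At the saddle point the reacting atoms form a ring of six atoms, in the boat shape. All the structures, the saddle point and the minima on both sides, were optimised at B3LYP-D3(BJ)/def2-SVP; the other levels are single points on them.

How high is the barrier, and how does the number differ when another level is used? A word on conventions comes ahead of the energies: what follows is electronic energy at B3LYP-D3(BJ)/def2-SVP in the gas phase wherever nothing else is named, with each barrier counted from the reactant at its lowest located minimum.

For the climb from the ether to the boat saddle point, with the saddle point and the minima on both sides kept as optimised at B3LYP-D3(BJ)/def2-SVP, the barrier in electronic energy above the reactant at its lowest located minimum in the gas phase comes to 30.2 kcal/mol at B3LYP-D3(BJ)/def2-SVP, 32.4 kcal/mol at B3LYP/def2-SVP, 37.7 kcal/mol at M06-2X/6-311+G(d,p), 38.6 kcal/mol at M06-2X/6-31G(d), 38.4 kcal/mol at M06-2X/def2-TZVP and 37.2 kcal/mol at ωB97M-V/def2-TZVP.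

What does the rearrangement give back once the aldehyde is made? The geometry's own level returns a reaction energy in electronic energy between the separate, relaxed molecules of the two sides at B3LYP-D3(BJ)/def2-SVP in the gas phase that comes to -17.6 kcal/mol. The next level has a reaction energy in electronic energy between the separate, relaxed molecules of the two sides at B3LYP/def2-SVP//B3LYP-D3(BJ)/def2-SVP in the gas phase that comes to -17.8 kcal/mol. Then comes a reaction energy in electronic energy between the separate, relaxed molecules of the two sides at M06-2X/6-311+G(d,p)//B3LYP-D3(BJ)/def2-SVP in the gas phase that comes to -15.7 kcal/mol. With another basis set the result is a reaction energy in electronic energy between the separate, relaxed molecules of the two sides at M06-2X/6-31G(d)//B3LYP-D3(BJ)/def2-SVP in the gas phase that comes to -15.9 kcal/mol. Beside it stands a reaction energy in electronic energy between the separate, relaxed molecules of the two sides at M06-2X/def2-TZVP//B3LYP-D3(BJ)/def2-SVP in the gas phase that comes to -14.6 kcal/mol. The remaining level yields a reaction energy in electronic energy between the separate, relaxed molecules of the two sides at ωB97M-V/def2-TZVP//B3LYP-D3(BJ)/def2-SVP in the gas phase that comes to -16.6 kcal/mol.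

Now the shifts of the barrier against the geometry's own level, in the same order. As for the dispersion term, at B3LYP-D3(BJ)/def2-SVP, in electronic energy, the D3(BJ) dispersion term lowers the barrier, counted from the reactant at its lowest located minimum, by 2.3 kcal/mol. Going from B3LYP-D3(BJ)/def2-SVP to M06-2X/6-311+G(d,p)//B3LYP-D3(BJ)/def2-SVP, in electronic energy in the gas phase, raises the barrier, counted from the reactant at its lowest located minimum, by 7.5 kcal/mol. Going from B3LYP-D3(BJ)/def2-SVP to M06-2X/6-31G(d)//B3LYP-D3(BJ)/def2-SVP, in electronic energy in the gas phase, raises the barrier, counted from the reactant at its lowest located minimum, by 8.4 kcal/mol. Going from B3LYP-D3(BJ)/def2-SVP to M06-2X/def2-TZVP//B3LYP-D3(BJ)/def2-SVP, in electronic energy in the gas phase, raises the barrier, counted from the reactant at its lowest located minimum, by 8.3 kcal/mol. Going from B3LYP-D3(BJ)/def2-SVP to ωB97M-V/def2-TZVP//B3LYP-D3(BJ)/def2-SVP, in electronic energy in the gas phase, raises the barrier, counted from the reactant at its lowest located minimum, by 7.0 kcal/mol.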